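Take the bonds that have to change in `C[C:7](=O)[NH:6]/[CH:3]=[C:8](/C)N>>[H]/[N:6]=[CH:3]/[C:8](C)(N)[C:7](C)=O`. C7-C8 forms and N6-C7 breaks. What happens to the atoms in between? N6-C3 rises to a double bond, and C8-C3 drops to a single bond. Now read the two ends side by side. C7, the carbonyl carbon with its methyl group and its oxygen, is bonded to N6 on the left and to C8 on the right. C8 carries its amino group and its methyl group at both ends, and N6 carries its one hydrogen at both ends. So C7 crosses from one end of the three-atom chain N6, C3, C8 to the other.

What shape does the path pass through? At the saddle point the reacting atoms form a ring of four atoms: N6, C7, C8 and C3. The saddle point and the minima on both sides were optimised at B3LYP-D3(BJ)/def2-SVP in the gas phase, and each other level you meet here is a single point on those geometries. Two questions are open. How high is the barrier at each level? And how far from level to level does the number differ?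

Let us fix the terms: the level is B3LYP-D3(BJ)/def2-SVP in the gas phase and the energies are given in electronic energy, unless something else is named; a barrier is counted from the minimum at the reactant end of the path.

Start with the level of the geometry. How high is the saddle point there? The calculation gives a barrier of 64.7 kcal/mol in electronic energy above the minimum at the reactant end of the path at B3LYP-D3(BJ)/def2-SVP in the gas phase. And the step as a whole? It comes out with a reaction energy of 21.0 kcal/mol in electronic energy between the minima at the two ends of the path at B3LYP-D3(BJ)/def2-SVP in the gas phase.

Now stay with the same basis set and turn to the next single point. What does it say about the barrier? Here you get a barrier of 65.8 kcal/mol in electronic energy above the minimum at the reactant end of the path at B3LYP/def2-SVP//B3LYP-D3(BJ)/def2-SVP in the gas phase. The step as a whole stands at a reaction energy of 22.5 kcal/mol in electronic energy between the minima at the two ends of the path at B3LYP/def2-SVP//B3LYP-D3(BJ)/def2-SVP in the gas phase.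

Next comes a different basis set. Ask the same two questions. For the barrier you have a barrier of 67.0 kcal/mol in electronic energy above the minimum at the reactant end of the path at M06-2X/def2-TZVP//B3LYP-D3(BJ)/def2-SVP in the gas phase. For the step as a whole, the same single points yield a reaction energy of 18.6 kcal/mol in electronic energy between the minima at the two ends of the path at M06-2X/def2-TZVP//B3LYP-D3(BJ)/def2-SVP in the gas phase. How far is that barrier from the one you started with? In electronic energy in the gas phase, the change from B3LYP-D3(BJ)/def2-SVP to M06-2X/def2-TZVP//B3LYP-D3(BJ)/def2-SVP raises the barrier, counted from the minimum at the reactant end of the path, by 2.3 kcal/mol.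

The last level keeps that basis set. Once more, the barrier comes up for you to read. This single point delivers a barrier of 65.2 kcal/mol in electronic energy above the minimum at the reactant end of the path at ωB97M-V/def2-TZVP//B3LYP-D3(BJ)/def2-SVP in the gas phase. The step as a whole has a reaction energy of 16.8 kcal/mol in electronic energy between the minima at the two ends of the path at ωB97M-V/def2-TZVP//B3LYP-D3(BJ)/def2-SVP in the gas phase. And the distance from the level of the geometry? In electronic energy in the gas phase, the change from B3LYP-D3(BJ)/def2-SVP to ωB97M-V/def2-TZVP//B3LYP-D3(BJ)/def2-SVP moves the barrier, counted from the minimum at the reactant end of the path, by 0.5 kcal/mol, which counts as about the same.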